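The forecaster could see the structures, the bonds that change, the level and the medium; it could see no number of the calculation. The step as drawn is `CO[C@@H:3]1[CH:7]=[C:9](c2ccncc2)[C:2]1=O>>CO/[CH:3]=[CH:7]/[C:9](c1ccncc1)=[C:2]=O`. The reactant has a four-membered ring made of C2, C3, C7 and C9. C2 carries the carbonyl oxygen, C3 carries the methoxy group and a hydrogen, and C9 carries the pyridine ring, joined through the carbon opposite the ring nitrogen. C7 and C9 share the double bond of the ring. In the product the ring is gone: C2-C3 breaks, C7-C3 rises to a double bond, C9-C7 drops to a single bond and C2-C9 rises to a double bond. As drawn, from left to right, this step is an electrocyclic ring opening of a cyclobutenone to a vinylketene.

The drawing leaves three things open: the height of the path, the length of C2-C3 at the saddle point, and the position of that saddle point between the two ends. The forecaster reasoned that the methoxy group on C3 would act as a strong donor on the carbon whose bond breaks. It reasoned that the lone pair would stabilise the polarisation of the transition state, and that the barrier would lie below that of a cyclobutenone without substituents. The pyridyl group on C9 should add mild further stabilisation by conjugation. The forecaster expected the step to run modestly downhill, and it expected a central transition state. The forecaster concluded with one figure for the barrier and one for the stretched C2-C3.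

What has to be established first? There must be a saddle point to talk about at all. The optimised structure has a single imaginary frequency of 610i cm-1, and the path has a single stage.

How long, then, is the bond that has to go? The calculation has C2-C3 measuring 1.58 Å at the reactant end of the path, and then C2-C3 measuring 2.06 Å at the transition state. The forecast of 2.10 Å for C2-C3 came out 0.04 Å too long, which counts as a hit.

A distance alone leaves open how far each bond has changed in character, and the four bonds on the list must be asked about one at a time. For what comes next, bond orders are Wiberg bond orders in the IAO basis and charges are IAO charges. The saddle point has C2-C3 with a bond order of 0.42 at the transition state, and C2-C3 stands at 55% of its change in bond order. For the remaining three bonds the same structure has C7-C3 with a bond order of 1.29, C9-C7 with a bond order of 1.37 and C2-C9 with a bond order of 1.27.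

Where does that place the saddle point between the two ends? The blind forecast that the transition state would be central holds: this is a central transition state.

That leaves the energies, and they need a stated convention. For all of them, barriers are counted from the reactant at its lowest located minimum; unless something else is named they are given in free energy (low modes after Grimme, 1 atm), in the gas phase, at B3LYP-D3(BJ)/def2-SVP. The overall balance of the step is a -6.6 kcal/mol reaction energy in free energy (low modes after Grimme, 1 atm) between the separate, relaxed molecules of the two sides at B3LYP-D3(BJ)/def2-SVP in the gas phase.

How much of the height depends on the surrounding medium? Going from the gas phase to the SMD (solvation model based on density) continuum model of acetonitrile at B3LYP-D3(BJ)/def2-SVP, in electronic energy, moves the barrier, counted from the reactant at its lowest located minimum, by 0.0 kcal/mol, which counts as about the same. Next, going from the gas phase to the SMD (solvation model based on density) continuum model of toluene at B3LYP-D3(BJ)/def2-SVP, in electronic energy, moves the barrier, counted from the reactant at its lowest located minimum, by 0.3 kcal/mol, which counts as about the same.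

And how much depends on the method? One check gives a 22.1 kcal/mol barrier in free energy (low modes after Grimme, 1 atm) above the reactant at its lowest located minimum at M06-2X/def2-TZVP//B3LYP-D3(BJ)/def2-SVP in the gas phase. A further check gives a 22.6 kcal/mol barrier in free energy (low modes after Grimme, 1 atm) above the reactant at its lowest located minimum at ωB97X-D/def2-TZVP//B3LYP-D3(BJ)/def2-SVP in the gas phase. A third gives a 20.1 kcal/mol barrier in free energy (low modes after Grimme, 1 atm) above the reactant at its lowest located minimum at B3LYP/6-31G(d)//B3LYP-D3(BJ)/def2-SVP in the gas phase.

One figure remains to be brought, the one that answers the question of height on the terms of the convention: the calculation has a 19.2 kcal/mol barrier in free energy (low modes after Grimme, 1 atm) above the reactant at its lowest located minimum at B3LYP-D3(BJ)/def2-SVP in the gas phase. The blind forecast of 25.0 kcal/mol for the barrier in free energy (low modes after Grimme, 1 atm) above the reactant at its lowest located minimum at B3LYP-D3(BJ)/def2-SVP in the gas phase came out 5.8 kcal/mol too high.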